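`CC/[CH:6]=[N+:7](/C)[O-:3].CC[C:4]#[CH:2]>>CC[C@H:6]1[N:7](C)[O:3][CH:2]=[C:4]1CC`

`CC(=O)/[CH:6]=[N+:7](/C)[O-:3].CC[C:4]#[CH:2]>>CC[C:4]1=[CH:2][O:3][N:7](C)[C@@H:6]1C(C)=O`

The two reactions drawn here belong to one class: read from left to right, each is a 1,3-dipolar cycloaddition of a nitrone to an alkyne.

One group is all that changes between the two structures: the substituent on C6 of the nitrone is an ethyl group in the ethyl member and an acetyl group, attached through its carbonyl carbon, in the acetyl member. In both nitrones, C6 carries one hydrogen and is double-bonded to N7, N7 carries a methyl group and a positive charge, and O3 carries the negative charge. The partner in both members is the same alkyne: C2 is its terminal carbon, with a hydrogen on it, and C4 carries an ethyl group. Two bonds form, C6-C4 and O3-C2. No bond breaks outright: C6-N7 drops to a single bond, and C4-C2 goes from a triple to a double bond. The changed group sits directly on C6, one of the atoms that gains a new bond. Each product is a neutral five-membered ring, running O3, N7, C6, C4, C2 and back to O3, with its double bond between C4 and C2. It keeps the methyl group on N7 and an ethyl group on C4, and C6, now a saturated carbon with one hydrogen, keeps the ethyl or acetyl group of its member.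

Which barrier is the lower is said only for gaps over 1.0 kcal/mol; either member's barrier starts from the separated molecules; the energies at both levels rest on the geometries optimised at B3LYP-D3(BJ)/def2-SVP; electronic energy and the gas phase apply to every barrier here.

The ethyl member's barrier stands at 18.7 kcal/mol and the acetyl member's at 16.8 kcal/mol at B3LYP/def2-SVP; the gap is 1.9 kcal/mol, and the lower barrier is the acetyl member's.

At B3LYP-D3(BJ)/def2-SVP one finds a barrier of 11.4 kcal/mol for the ethyl member and of 8.6 kcal/mol for the acetyl member: the acetyl member has the lower barrier, by 2.8 kcal/mol.

Going from B3LYP/def2-SVP to B3LYP-D3(BJ)/def2-SVP, the barrier of the ethyl member moves by -7.3 kcal/mol, that of the acetyl member by -8.2 kcal/mol; taken as the acetyl member's barrier less the ethyl member's, the gap is -1.9 kcal/mol at B3LYP/def2-SVP and -2.8 kcal/mol at B3LYP-D3(BJ)/def2-SVP, a move of 0.9 kcal/mol.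

For the 438 pairs counted in this class, which 420 reactions make up, a single barrier moves by a median of 7.5 kcal/mol, the gap of a pair by a median of 0.6 kcal/mol, signs left aside; eight of ten gaps stay within 1.2 kcal/mol; the order that is called at B3LYP/def2-SVP, in 279 pairs, stands at B3LYP-D3(BJ)/def2-SVP in 239, is turned round in 2 and is too close to call in 38; this pair is among those counted.

If a further pair of this class is in question, the gap at B3LYP-D3(BJ)/def2-SVP is estimated as the gap at B3LYP/def2-SVP, plus or minus 1.2 kcal/mol in eight cases of ten; a single barrier is another matter: its median move, 7.5 kcal/mol, is at least twice the gap's, 0.6 kcal/mol; what is counted is what the change of level does to a pair's gap, not the error of either level.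

This pair's own move of the gap, 0.9 kcal/mol, lies within the 1.2 kcal/mol that covers eight cases of ten; and the order stands: the lower barrier is the acetyl member's at B3LYP/def2-SVP and at B3LYP-D3(BJ)/def2-SVP.

How often such an estimate holds was counted on some computed cases of the class; for further cases it may hold less often.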